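How high is the barrier when a ruthenium hydride hands a hydrogen to a ketone? Let me look at the drawing before any energy. `c1csc(C[C:5](c2nccs2)=[O:4])n1.[RuH2:1]<-1<-2(<-[NH:3](CC[P]2(C(C)C)C(C)C)CC[P]1(C(C)C)C(C)C)<-[C-]#[O+]>>c1csc(C[C@@H:5](c2nccs2)[O-:4])n1.[RuH+:1]<-1<-2(<-[C-]#[O+])<-[NH:3](CC[P]2(C(C)C)C(C)C)CC[P]1(C(C)C)C(C)C`. The ketone is the first partner: C5 carries O4, a thiazole ring and a thiazolylmethyl group, and both rings are five-membered, each with a sulfur and a nitrogen. The second partner is the ruthenium complex. Both geometries and energies are those of OrbMol v2, which is a neural network potential. Now the metal, the part that does the work. At the start Ru1 bears carbon monoxide and an amine pincer with two diisopropylphosphino arms. The pincer wraps around Ru1 through N3 and both phosphorus atoms, which makes two five-membered chelate rings. Ru1 also carries two hydrides, H1 and an unlabelled one, and N3 carries H3. What happens here is a hydride transfer from ruthenium to a carbonyl carbon, which gives an ion pair. In the end drawing O4 carries the negative charge, Ru1 the positive one, and C5 is a stereocentre. As drawn, C5-H1 forms while Ru1-H1 breaks.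

The drawing leaves some things open. Do the two partners start apart or together? Does H1 lose all contact with Ru1 in the final form? Where does H3 end up, and do the ions drift apart? What about bond lengths at the two ends? The two molecules make up a single complex at the start. At the end H1 still bridges to Ru1, a contact that is not drawn. At the end H3 is still on N3 and holds O4, and the two ions lie together as a pair. No bond lengths are given for the start and the end, as too few were checked.

That leaves the saddle point. How is H1 shared between Ru1 and C5? Ru1-H1 is 1.79 Å at the top of the barrier, and C5-H1 is 1.66 Å at the top of the barrier. Has the amine hydrogen started to reach O4? O4···H3 is 2.10 Å at the top of the barrier, and N3-H3 is 1.02 Å at the top of the barrier. And the angles at the two hydrogens? The angle Ru1-H1-C5 measures 143° at the top of the barrier, and the angle N3-H3-O4 is 131° at the top of the barrier. For the notebook, at the top of the barrier O4-C5 reads 1.25 Å, and at the top of the barrier Ru1-N3 comes to 2.19 Å.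

Now the energies. OrbMol v2 aims to copy ωB97M-V/def2-TZVPD, and a small network taught at that level on like steps corrected its electronic energies. Zero-point energy is not part of the electronic energies, and a hydrogen moves in this step. Energies are gas-phase electronic energy, measured from the starting form. The step costs a climb of 9.0 kcal/mol to the saddle point. The start is one located arrangement of the partners, in one conformer, which need not be the lowest. The step ends 1.7 kcal/mol above its start, which leaves a barrier of 7.3 kcal/mol for the way back. Last line of these notes. The earlier and later steps of the cycle were left out.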